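In the diene `[CH2:5]=[CH:9][C:1](=[CH2:4])C` a methyl group sits on C1, and the two methylene ends are C4, joined to C1, and C5, joined to C9. In the aldehyde `[O:7]=[CH:6]c1cccs1` the carbonyl carbon C6 carries a thiophene ring and a hydrogen, and O7 is its carbonyl oxygen. Two bonds form, C5-C6 and C4-O7. C9-C1 rises to a double bond, while C5-C9, C1-C4 and C6-O7 each drop to a single bond. The product `CC1=CC[C@H](c2cccs2)OC1` is a six-membered ring with one oxygen in it. At the transition state the reacting atoms form a ring of six atoms, in the exo arrangement.

The forecaster reasoned that a carbonyl group without any acid to activate it should be a poor partner for this diene. It reasoned that the oxygen end would be reluctant to bond to carbon at the expense of a strong pi bond. The forecaster thought that the thiophene ring would slightly deactivate the carbonyl group by conjugation. The climb was therefore expected to be that of a slow cycloaddition. For the reaction energy the forecaster argued that trading pi bonds for sigma bonds should release energy. It reasoned that giving up the strong carbonyl pi bond and the conjugation of the aldehyde with the thiophene ring would cost part of that release.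

A convention comes before any energy: unless something else is named, an energy here is an electronic energy at ωB97M-V/def2-TZVP on geometries from B3LYP-D3(BJ)/def2-SVP in the gas phase, and a barrier is counted from the separated molecules. For this saddle point the calculation finds a barrier in electronic energy above the separated molecules at ωB97M-V/def2-TZVP//B3LYP-D3(BJ)/def2-SVP in the gas phase that comes to 30.1 kcal/mol. The blind forecast of 28.0 kcal/mol for the barrier in electronic energy above the separated molecules at ωB97M-V/def2-TZVP//B3LYP-D3(BJ)/def2-SVP in the gas phase was 2.1 kcal/mol too low. Across the whole step the calculation has a -23.4 kcal/mol reaction energy in electronic energy between the separate, relaxed molecules of the two sides at ωB97M-V/def2-TZVP//B3LYP-D3(BJ)/def2-SVP in the gas phase. On the reaction energy, the blind forecast of -15.0 kcal/mol for the reaction energy in electronic energy between the separate, relaxed molecules of the two sides at ωB97M-V/def2-TZVP//B3LYP-D3(BJ)/def2-SVP in the gas phase was 8.4 kcal/mol too high.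

The same saddle point can be quoted in other kinds of energy. With vibrational zero-point terms included, going from electronic energy to electronic energy with zero-point energy at B3LYP-D3(BJ)/def2-SVP in the gas phase raises the barrier, counted from the separated molecules, by 1.4 kcal/mol. For the thermal step, going from electronic energy to enthalpy at B3LYP-D3(BJ)/def2-SVP in the gas phase moves the barrier, counted from the separated molecules, by 0.7 kcal/mol, which counts as about the same. The free energy comes next: going from electronic energy to free energy (harmonic, 1 atm) at B3LYP-D3(BJ)/def2-SVP in the gas phase raises the barrier, counted from the separated molecules, by 14.2 kcal/mol. In the treatment of low modes after Grimme, the entropy of each vibration lies between that of a harmonic oscillator and that of a free rotor, closer to the rotor the softer the vibration, while zero-point energy and enthalpy stay harmonic. With that treatment, going from electronic energy to free energy (low modes after Grimme, 1 atm) at B3LYP-D3(BJ)/def2-SVP in the gas phase raises the barrier, counted from the separated molecules, by 15.0 kcal/mol. Changing the standard state of the harmonic free energy leads to a barrier in free energy (harmonic, 1 M) above the separated molecules at ωB97M-V/def2-TZVP//B3LYP-D3(BJ)/def2-SVP in the gas phase that comes to 42.4 kcal/mol.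

The level of theory is the remaining choice. On the geometries optimised at B3LYP-D3(BJ)/def2-SVP, the saddle point's and those of the minima on both sides, the barrier in electronic energy above the separated molecules in the gas phase comes to 24.0 kcal/mol at B3LYP-D3(BJ)/def2-SVP, 31.9 kcal/mol at B3LYP/6-31G(d), 28.3 kcal/mol at M06-2X/6-311+G(d,p), 29.6 kcal/mol at M06-2X/def2-TZVP and 30.1 kcal/mol at ωB97M-V/def2-TZVP.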